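How much can one group, changed at one atom of an azide, move the barrier of its addition to an alkyne? The reaction as drawn for the ethyl member is `CC[N:3]=[N+:8]=[N-:1].c1coc(C[C:6]#[CH:7])n1>>CC[n:3]1[n:8][n:1][c:6](Cc2ncco2)[cH:7]1`. The alkyne partner is the same in all five members, `[CH:7]#[C:6]Cc1ncco1`, and its triple bond lies between C6 and C7. C7 is the terminal carbon and bears a hydrogen, while C6 carries a methylene link to the oxazole ring. On the azide, N3 carries the group, N8 is the central nitrogen and N1 is the terminal one. N8 is drawn with a positive charge and N1 with a negative charge.

What do all five members share? Two bonds form, N3-C7 and N1-C6. The product holds a new ring of five atoms. Walking round it from N3, the atoms run C7, C6, N1, N8 and back to N3. The ring as drawn carries no formal charge. The oxazole ring and the methylene link keep their bonds as drawn, and the group on N3 keeps its own. At the transition state of the ethyl, methyl and allyl members the reacting atoms form a ring of five atoms.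

What differs, and where does it sit? Only the group on N3 changes, and that group is bonded directly to a reacting atom. The azides are ethyl `CC[N:3]=[N+:8]=[N-:1]`, methyl `C[N:3]=[N+:8]=[N-:1]`, methoxymethyl `COC[N:3]=[N+:8]=[N-:1]`, allyl `C=CC[N:3]=[N+:8]=[N-:1]` and vinyl `C=C[N:3]=[N+:8]=[N-:1]`. Four of the five put a saturated carbon on N3. In the methyl group that carbon bears three hydrogens, and in the ethyl group it bears a methyl group and two hydrogens. In the methoxymethyl group it bears an oxygen, and that oxygen carries a methyl group. In the allyl group a double bond begins one carbon away from it. The vinyl group has a different atom on N3: the carbon there is itself part of a double bond, and it bears one hydrogen. Does an oxygen or a double bond in the group shift the climb, and by how much?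

To set the scale, unless something else is named, barriers are counted from the separated molecules and given in electronic energy, in the gas phase, at ωB97M-V/def2-TZVP//B3LYP-D3(BJ)/def2-SVP. The ethyl and methyl members come first, and the barrier in electronic energy above the separated molecules at ωB97M-V/def2-TZVP//B3LYP-D3(BJ)/def2-SVP in the gas phase for the ethyl member, 18.9 kcal/mol, and that for the methyl member, 19.2 kcal/mol, are about the same. With an oxygen on the carbon at N3, the calculation arrives at an 18.8 kcal/mol barrier in electronic energy above the separated molecules at ωB97M-V/def2-TZVP//B3LYP-D3(BJ)/def2-SVP in the gas phase for the methoxymethyl member. The two members with a double bond in the group stand side by side: the barrier in electronic energy above the separated molecules at ωB97M-V/def2-TZVP//B3LYP-D3(BJ)/def2-SVP in the gas phase for the vinyl member, 20.1 kcal/mol, is higher than that for the allyl member, 18.7 kcal/mol. Over the whole series the calculation finds a range of 1.4 kcal/mol between the lowest and the highest value of the barrier in electronic energy above the separated molecules at ωB97M-V/def2-TZVP//B3LYP-D3(BJ)/def2-SVP in the gas phase in the series. A second spread belongs here: the series also shows a range of 1.8 kcal/mol between the lowest and the highest value of the barrier in electronic energy above the separated molecules at B3LYP-D3(BJ)/def2-SVP in the gas phase in the series.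

Does the reaction energy move from member to member along with the barrier? Closing the ring with the ethyl group on N3 gives a reaction energy for the ethyl member of -78.1 kcal/mol in electronic energy between the separate, relaxed molecules of the two sides at ωB97M-V/def2-TZVP//B3LYP-D3(BJ)/def2-SVP in the gas phase. The methyl group on N3 brings a reaction energy for the methyl member of -78.0 kcal/mol in electronic energy between the separate, relaxed molecules of the two sides at ωB97M-V/def2-TZVP//B3LYP-D3(BJ)/def2-SVP in the gas phase. The methoxymethyl product comes out with a reaction energy for the methoxymethyl member of -76.9 kcal/mol in electronic energy between the separate, relaxed molecules of the two sides at ωB97M-V/def2-TZVP//B3LYP-D3(BJ)/def2-SVP in the gas phase. The allyl product stands at a reaction energy for the allyl member of -77.6 kcal/mol in electronic energy between the separate, relaxed molecules of the two sides at ωB97M-V/def2-TZVP//B3LYP-D3(BJ)/def2-SVP in the gas phase. For the vinyl product there is a reaction energy for the vinyl member of -75.2 kcal/mol in electronic energy between the separate, relaxed molecules of the two sides at ωB97M-V/def2-TZVP//B3LYP-D3(BJ)/def2-SVP in the gas phase.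

The next quantity is a length. How long are the two new bonds at the saddle point, and does a double bond on the carbon at N3 change them? Taking the bond at C6 alone, the members stand in rising order of the length of N1-C6 at the transition state: the vinyl member, 2.16 Å; the allyl member, 2.20 Å, and the methoxymethyl member, 2.20 Å, and the methyl member, 2.20 Å, and the ethyl member, 2.21 Å, about the same. Within one member the two new bonds can also be set side by side. Start at the vinyl group: N3-C7 at the transition state of the vinyl member, 2.21 Å, is longer than N1-C6, 2.16 Å. Next comes the allyl group: N3-C7 at the transition state of the allyl member, 2.16 Å, is shorter than N1-C6, 2.20 Å. Then come the two members with a saturated carbon and an oxygen or three hydrogens on it: N3-C7 at the transition state of the methyl member, 2.18 Å, and N1-C6, 2.20 Å, are about the same, and N3-C7 at the transition state of the methoxymethyl member, 2.18 Å, and N1-C6, 2.20 Å, are about the same. The ethyl member shows 2.18 Å for N3-C7 and 2.21 Å for N1-C6 at the transition state of the ethyl member.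

A second measure of a forming bond is its order, and the bond orders are of Wiberg's kind, in the IAO basis, at B3LYP-D3(BJ)/def2-SVP. How far has the change gone at the saddle point? The transition state is early in all five members. Do the two new bonds keep pace with each other? Take the two members with a double bond in the group, beginning with allyl: N3-C7 has made 23% of its change in bond order at the transition state of the allyl member, and N1-C6 has made 21% of its change in bond order. N3-C7 and N1-C6 are about equally far along at the transition state of the allyl member. Now the vinyl group, with its double bond on the carbon at N3: N3-C7 has made 22% of its change in bond order at the transition state of the vinyl member, and N1-C6 has made 22% of its change in bond order. At the transition state of the vinyl member, N1-C6 and N3-C7 are about equally far along.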